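Both paths start from the same two molecules, `O=[C:1]=[C:9](F)F` and `COC(OC)[C:8]#[C:7]C(F)(F)F`, and both end in a four-membered ring with a carbonyl group in it. C1 carries the oxygen and C9 carries two fluorines. A triple bond joins C8 and C7: C8 carries the carbon with two methoxy groups, and C7 carries the trifluoromethyl group. Two bonds form in each path, and in each C9-C1 drops to a single bond and C8-C7 to a double bond.

That much is common ground. The two ends of the triple bond differ, and two pairings are open. C1 is the carbonyl carbon, C8 the heavier-group carbon and C7 the lighter-group carbon. The heavier-group carbon to carbonyl carbon path joins C1 to C8 and C9 to C7: `O=[C:1]=[C:9](F)F.COC(OC)[C:8]#[C:7]C(F)(F)F>>COC(OC)[C:8]1=[C:7](C(F)(F)F)[C:9](F)(F)[C:1]1=O`. The lighter-group carbon to carbonyl carbon path joins C1 to C7 and C9 to C8: `O=[C:1]=[C:9](F)F.COC(OC)[C:8]#[C:7]C(F)(F)F>>COC(OC)[C:8]1=[C:7](C(F)(F)F)[C:1](=O)[C:9]1(F)F`.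

Three things cannot be read off these drawings. At each transition state, how far has each new bond come? How high does each barrier stand? And how do the two products compare?

Progress needs a yardstick, and here by bond order is meant the Wiberg bond order in the IAO basis, at B3LYP-D3(BJ)/def2-SVP. Take the heavier-group carbon to carbonyl carbon path. Are its two new bonds growing in the same measure? The optimised structure has C9-C7 at 2.82 Å and C1-C8 at 1.97 Å at the transition state of the heavier-group carbon to carbonyl carbon path. Which of the two has moved on? At the transition state of the heavier-group carbon to carbonyl carbon path, C1-C8 is further along than C9-C7.

The same questions go to the lighter-group carbon to carbonyl carbon path. The calculation locates C9-C8 at 2.84 Å and C1-C7 at 2.01 Å at the transition state of the lighter-group carbon to carbonyl carbon path. And which of these has moved on? At the transition state of the lighter-group carbon to carbonyl carbon path, C1-C7 is further along than C9-C8.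

Geometry alone leaves the heights open. Every height needs a stated footing: unless something else is named, an energy here is an electronic energy at ωB97M-V/def2-TZVP on geometries from B3LYP-D3(BJ)/def2-SVP in the gas phase and a barrier is counted from the separated molecules. How high, then, are the two barriers? Set side by side, from the heavier-group carbon to carbonyl carbon path to the lighter-group carbon to carbonyl carbon path the barrier in electronic energy above the separated molecules at ωB97M-V/def2-TZVP//B3LYP-D3(BJ)/def2-SVP in the gas phase goes down by 1.7 kcal/mol, from 8.7 kcal/mol to 7.0 kcal/mol. Does the calculation separate the paths? The lighter-group carbon to carbonyl carbon path is favoured over the heavier-group carbon to carbonyl carbon path, of the paths computed.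

A sceptic now asks what stands behind that gap. Where do the saddle points lie on their paths? The transition state is early in both paths. Have the paths made different amounts of their bond change by then? The two paths are about the same in the mean share of their change in bond order that the two forming bonds have made and the synchronicity, all at the transition state.

The difference that remains stands in the drawings: C1 is bonded to C8 in one product ring and to C7 in the other. What do these two products come to in energy? The reaction energy in electronic energy between the separate, relaxed molecules of the two sides at ωB97M-V/def2-TZVP//B3LYP-D3(BJ)/def2-SVP in the gas phase on the lighter-group carbon to carbonyl carbon path, -77.3 kcal/mol, is lower than that on the heavier-group carbon to carbonyl carbon path, -75.6 kcal/mol.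

One check is left, on the barriers at the level used for the geometries: the barrier in electronic energy above the separated molecules at B3LYP-D3(BJ)/def2-SVP in the gas phase on the heavier-group carbon to carbonyl carbon path, 2.5 kcal/mol, is higher than that on the lighter-group carbon to carbonyl carbon path, 1.0 kcal/mol.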